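`C/[CH:9]=[CH:7]\[CH:1]=[CH2:2].COC(=O)[CH:8]=[CH2:6]>>COC(=O)[C@H:8]1[CH2:2][CH:1]=[CH:7][C@@H:9](C)[CH2:6]1`

`C/[CH:9]=[CH:7]\[CH:1]=[CH2:2].O=C[CH:8]=[CH2:6]>>C[C@H:9]1[CH:7]=[CH:1][CH2:2][C@@H:8](C=O)[CH2:6]1`

The two reactions shown share their class: either one, taken from left to right as drawn, is a Diels-Alder reaction.

The methoxycarbonyl member and the formyl member share their diene, an open carbon chain with a methyl group on C9. In this chain, C7-C9 is a double bond. C2-C1 is the other double bond, and C1-C7 is the single bond between them. Each left-hand side also holds a dienophile, whose double bond is C8-C6. C6 is a methylene end, and C8 carries one hydrogen and the varied group. Each right-hand side holds one molecule, a ring of six carbon atoms running C8, C2, C1, C7, C9, C6 and back to C8. The right-hand side has two bonds that the left-hand side lacks: C2-C8 forms, and C9-C6 forms. No link between two atoms is gone. C2-C1 drops to a single bond. C7-C9 drops to a single bond. C8-C6 drops to a single bond. C1-C7 rises to a double bond. The one group changed between the members stands on C8, an atom whose bonds change, on both sides of each reaction. Its carbonyl carbon is bonded to C8. Beyond that carbon, the methoxycarbonyl member has a methoxy group where the formyl member has a hydrogen.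

A difference of 1.0 kcal/mol or less is too close to call; above that, the lower reaction energy is the more negative or less positive one; what is compared throughout is the electronic reaction energy in the gas phase; for both members the reaction energy is taken between the separate, relaxed molecules of the two sides, right-hand side less left-hand side; at neither level is a structure relaxed again: reactants and products stand as optimised at B3LYP-D3(BJ)/def2-SVP.

The reaction energies at B3LYP-D3(BJ)/def2-SVP are -44.8 kcal/mol (the methoxycarbonyl member) and -43.4 kcal/mol (the formyl member); the two differ by 1.4 kcal/mol, with the methoxycarbonyl member the lower.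

The methoxycarbonyl member has a reaction energy of -37.4 kcal/mol at B3LYP-D3(BJ)/def2-TZVP, the formyl member one of -35.8 kcal/mol; the difference comes to 1.6 kcal/mol, and the lower value belongs to the methoxycarbonyl member.

Subtracting the methoxycarbonyl member's reaction energy from the formyl member's gives the energy of a formal exchange: the formyl member's reaction forwards, the methoxycarbonyl member's backwards.

The shifts from B3LYP-D3(BJ)/def2-SVP to B3LYP-D3(BJ)/def2-TZVP are +7.4 kcal/mol (the methoxycarbonyl member) and +7.6 kcal/mol (the formyl member); the difference between the two changes by 0.2 kcal/mol, from +1.4 kcal/mol to +1.6 kcal/mol.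

In this class, where 3,580 pairs of 3,825 reactions are counted, this change of level shifts a reaction energy by 7.7 kcal/mol and the difference within a pair by 0.4 kcal/mol, median sizes; in eight pairs out of ten the difference changes by at most 0.9 kcal/mol; for the 2,304 pairs that can be ranked at B3LYP-D3(BJ)/def2-SVP, the ranking at B3LYP-D3(BJ)/def2-TZVP is the same in 2,049, reversed in 27 and too close to call in 228; this pair was itself counted.

Looking ahead to the next pair of this class, the difference at B3LYP-D3(BJ)/def2-SVP is kept as the estimate at B3LYP-D3(BJ)/def2-TZVP, with 0.9 kcal/mol either way covering eight cases out of ten; the ranking is kept in 2,049 of 2,304 ranked pairs; the 0.4 kcal/mol of a difference compares with 7.7 kcal/mol for a reaction energy on its own: at least double; agreement between the two settings is counted; the accuracy of either level is a separate matter.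

This pair: a change of 0.2 kcal/mol in the difference, within the 0.9 kcal/mol that covers eight pairs in ten; the methoxycarbonyl member stays the lower member, at B3LYP-D3(BJ)/def2-SVP and at B3LYP-D3(BJ)/def2-TZVP.

How often such an estimate holds was counted on some computed cases of the class; for further cases it may hold less often.

With the geometries unchanged, a better level, ωB97M-V/def2-TZVP, gives reaction energies of -46.5 kcal/mol for the methoxycarbonyl member and -45.2 kcal/mol for the formyl member.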